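A formyl group stands on the carbon of an amidine unit in one molecule, and an enol ether is the other: `[H]/N=C(/N)[CH:5]=[O:2].C=[C:6](C)[O:1]C>>[H]/N=C(/N)[CH:5]([O:2][C:6](=C)C)[O:1]C`. In this step two carbon-oxygen bonds form, a carbon-oxygen bond breaks and a carbon-oxygen double bond becomes a single bond; the steps of its class, steps that start from two molecules, taken from a public data set and computed anew, all share this pattern of bonds between the same elements. The sorting looks at the changing bonds and at which of them share an atom, at nothing beyond in the molecules; the members hold up to 10 non-hydrogen atoms. In `[H]/N=C(/N)[CH:5]=[O:2]`, the reacting carbon C5 carries one hydrogen and its double bond to O2, and its third neighbour is the amidine carbon. That neighbour bears two nitrogens: an imine nitrogen with one hydrogen on it and an amino nitrogen. In `C=[C:6](C)[O:1]C`, the reacting carbon C6 carries a double bond to a methylene end, a single bond to a methyl group and a single bond to the oxygen O1. O1 carries a methyl group of its own and is the oxygen of a methoxy group. Neither molecule has a ring or a formal charge as drawn. Each molecule brings one carbon and one oxygen to the step: C5 and O2 from the aldehyde, C6 and O1 from the enol ether. O1-C5 and C6-O2 are the new bonds; C6-O1 breaks, and C5-O2 drops to a single bond. The reacting atoms O1, C5, O2 and C6 form a ring of four atoms at the saddle point. The product `[H]/N=C(/N)[CH:5]([O:1]C)[O:2][C:6](=C)C` has C5 as a carbon bearing two oxygens, the methoxy oxygen O1 and O2, and O2 now joins C5 to the alkene carbon C6. Geometries from B3LYP-D3(BJ)/def2-SVP; on them electronic energies in the gas phase, barriers from the separated molecules. This step's barrier reads 54.4 kcal/mol at B3LYP-D3(BJ)/def2-SVP and 55.8 kcal/mol at ωB97M-V/def2-TZVP, a move by +1.4 kcal/mol. The 102 steps of its class computed alike show +2.9 kcal/mol in the median for that change, eight of ten between +1.4 kcal/mol and +4.6 kcal/mol: this step lies at the lower edge of that span. Take the barrier at B3LYP-D3(BJ)/def2-SVP of a next step computed alike and add the median of its class; the barrier at ωB97M-V/def2-TZVP should lie within 1.7 kcal/mol of that: the sum lay that near in eight of ten or more of the steps counted. With nothing added this step's barriers at B3LYP-D3(BJ)/def2-SVP and at ωB97M-V/def2-TZVP lie 1.4 kcal/mol apart; adding the median gives 57.3 kcal/mol and leaves 1.5 kcal/mol: within the allowance; for this one step adding the median widens the miss. This step is itself among the 102 steps counted.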